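`COc1cccc(/[N:8]=[CH:1]/[CH:6]=[CH:5]\[O:4][C:9](C)=O)c1`

N8-C9 has to be made and O4-C9 has to be broken in `COc1cccc(/[N:8]=[CH:1]/[CH:6]=[CH:5]\[O:4][C:9](C)=O)c1>>COc1cccc([N:8](/[CH:1]=[CH:6]\[CH:5]=[O:4])[C:9](C)=O)c1`. As drawn, from left to right, this step is a 1,5-shift of an acyl group from oxygen to nitrogen. In the reactant, N8 is an imine nitrogen, with a double bond to C1 and a single bond to a benzene ring. That ring carries a methoxy group meta to the carbon bearing N8. From C1, a chain runs through C6 and C5 to O4, and C1, C6 and C5 each bear one hydrogen. C6 and C5 share a double bond, with C1 and O4 drawn on the same side of it. O4 is the single-bonded oxygen of an acetate ester: it links C5 to C9, and C9 carries a carbonyl oxygen and a methyl group. C9 passes from O4 to N8 with both of these attached. Along the chain, N8-C1 drops to a single bond, C1-C6 rises to a double bond, C6-C5 drops to a single bond and C5-O4 rises to a double bond. In the product, N8 is an amide nitrogen bonded to the benzene ring, C1 and C9. O4 is the oxygen of an aldehyde whose carbon is C5, and N8 and C5 are drawn on the same side of the double bond between C1 and C6. One level serves throughout, B3LYP-D3(BJ)/def2-SVP, and the energies are electronic; as its zero a barrier has the reactant at its lowest located minimum; every structure stays as optimised in the gas phase; a solvent model changes the energy alone. For this step the calculation gives a barrier of 12.0 kcal/mol in the gas phase and of 11.9 kcal/mol in a conductor-like polarizable continuum model of toluene: the change of medium shifts the barrier by -0.1 kcal/mol. Among the steps counted for the class, 155 in all, the shift of the barrier has -0.9 kcal/mol as its median and -1.5 kcal/mol to -0.2 kcal/mol as the span of eight in ten; this step is one of the counted; it lies above that span. Where a further step of this class comes in, take 0.9 kcal/mol off its barrier in the gas phase to estimate the one in the conductor-like model of toluene, plus or minus 0.7 kcal/mol, the span's greatest distance from the median; the margin is as wide as the shift scatters in the class and says nothing of a model's accuracy; the margin of this class is larger than half of its median shift (0.7 kcal/mol against 0.9 kcal/mol): in eight of ten counted steps the barrier shifts the same way, by -1.5 kcal/mol at one end and -0.2 kcal/mol at the other. With this step's own numbers the rule reads 12.0 kcal/mol less 0.9 kcal/mol, or 11.1 kcal/mol; in the conductor-like model of toluene the calculation finds 11.9 kcal/mol, so that 0.8 kcal/mol lies between the two, outside the margin; had nothing been taken off, only 0.1 kcal/mol would lie between the two: this step is served better without the rule.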